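Read outward from the reacting atoms, the drawing `c1ccc([N-:1][N+:9]#[CH:7])cc1.FC(F)(F)OC[C:3]#[CH:4]>>FC(F)(F)OC[c:3]1[n:1](-c2ccccc2)[n:9][cH:7][cH:4]1` has a phenyl ring on N1 and, on C3, a methylene group carrying a trifluoromethoxy group, while C7 and C4 each carry one hydrogen. The phenyl-bearing molecule is a chain of three reacting atoms: C7 is triply bonded to N9, which bears the positive charge, and N9 is singly bonded to N1, which bears the negative charge. The other molecule is an alkyne ether, with its triple bond between C3 and C4 and with C4 at the open end of the chain. Its ether oxygen stands one carbon away from C3, and the far side of that oxygen holds the trifluoromethyl carbon. The two molecules meet end to end: at one end the new bond C7-C4 forms, and in the same step the new bond N1-C3 forms at the other. No bond is drawn as breaking. C7-N9 and C4-C3 are triple bonds in the reactants and ring bonds in the product. What is new in the product is a five-membered ring of N1, N9, C7, C4 and C3, in which N1 bears the phenyl ring and C3 the methylene group.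

For this reaction's class there is a card (the numbers of one class's reactions, counted together), made from 31 reactions that we computed ourselves; as drawn, each is a 1,3-dipolar cycloaddition of a nitrile imine to an alkyne; they all pair a nitrile imine with a terminal alkyne; of each the card counts the path that bonds the substituted carbon of the alkyne to the nitrogen end of the dipole; they have 17 to 23 non-hydrogen atoms in all. The level is ωB97M-V/def2-TZVP//B3LYP-D3(BJ)/def2-SVP in the gas phase, the energies are electronic, and a barrier counts from the separated molecules. 3.2 kcal/mol is the card's median barrier, and 1.7 kcal/mol to 7.0 kcal/mol holds eight of ten of its barriers. Tried on its own members, each left out in turn, the median of the others misses the calculated barrier by 2.1 kcal/mol on the mean; 55% of these estimates lie within two kcal/mol. Left out in its turn, this reaction is given 3.2 kcal/mol. This reaction's own calculation finds a barrier of 5.3 kcal/mol. This barrier lies inside the span in which eight of ten of the card's barriers lie. The estimate is 2.1 kcal/mol too low; this miss is about as large as the card's mean error, 2.1 kcal/mol. At the saddle point, C7-C4 measures 2.26 Å to 2.34 Å in eight of ten of the card's reactions, 2.30 Å by the card's estimate and 2.27 Å in the calculation; N1-C3 measures 2.55 Å to 2.81 Å in eight of ten of the card's reactions, 2.68 Å by the card's estimate and 2.58 Å in the calculation.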